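On seeing the structures, the forecaster reasoned that this would be a single ring-closing event, with both new bonds made in one go. The forecaster argued that no bond is cleanly broken, so a large release of energy should follow. From that it expected a saddle point that would look like the starting pair.

What did it think of the two molecules? The forecaster pictured the alkene as electron-poor, with the two flanking carbonyl groups expected to pull density away and to make its vacant orbital easy to reach. The forecaster judged the three-atom dipole to be small, unhindered and electron-rich. Donation from dipole to alkene should then be the main interaction, and the barrier was expected to be low.

What of the two new bonds? The forecaster reasoned that the alkene is symmetric about its double bond, so any imbalance should come from the dipole. In the forecaster's view the carbon end would be the better nucleophile, so the carbon-carbon contact should be the tighter of the two at the saddle point.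

Now the names of the molecules: partner A is `[CH:9]#[N+:6][NH-:8]`, which bears N6, N8 and C9, and partner B is `COC(=O)CN1C(=O)[CH:7]=[CH:3]C1=O`, which bears C3 and C7. As drawn, C9-C7 forms and N8-C3 forms, so a five-membered ring is fused onto the imide ring in `COC(=O)CN1C(=O)[C@H]2NN=C[C@H]2C1=O`.

How long is the carbon-carbon contact? The optimised saddle point has C9-C7 measuring 2.24 Å at the transition state, on the way to C9-C7 measuring 1.52 Å at the product end of the path. The blind forecast of 2.20 Å for C9-C7 at the transition state is 0.04 Å shorter than the calculated value and counts as a hit.

How long is the nitrogen-carbon contact? The same structure shows N8-C3 measuring 2.43 Å, and the ring ends with N8-C3 measuring 1.47 Å at the product end of the path. On this distance, the blind forecast of 2.45 Å for N8-C3 at the transition state is 0.02 Å longer than the calculated value and counts as a hit.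

Which way does the charge flow? A word on definitions is needed here: the bond orders are of Wiberg's kind, in the IAO basis and the charges are IAO charges, at B3LYP-D3(BJ)/def2-SVP. In the calculation partner A has given up 0.18 e of charge at the transition state. Among the frontier orbitals, the gap from the HOMO of partner A to the LUMO of partner B at B3LYP-D3(BJ)/def2-SVP, 3.8 eV, is smaller than the gap from the HOMO of partner B to the LUMO of partner A at B3LYP-D3(BJ)/def2-SVP, 6.9 eV.

How high is the climb? For what follows, energies are given in electronic energy at ωB97M-V/def2-TZVP//B3LYP-D3(BJ)/def2-SVP in the gas phase, unless something else is named, and a barrier is counted from the complex of the two partners. The calculation finds a reaction energy in electronic energy between the minima at the two ends of the path at ωB97M-V/def2-TZVP//B3LYP-D3(BJ)/def2-SVP in the gas phase that comes to -61.3 kcal/mol. The climb itself comes out as a barrier of 6.0 kcal/mol in electronic energy above the complex of the two partners at ωB97M-V/def2-TZVP//B3LYP-D3(BJ)/def2-SVP in the gas phase. The blind forecast of 7.0 kcal/mol for the barrier in electronic energy above the complex of the two partners at ωB97M-V/def2-TZVP//B3LYP-D3(BJ)/def2-SVP in the gas phase lies 1.0 kcal/mol over the calculated value and counts as a hit.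

Where on the path does the saddle point stand? By the bond orders, C9-C7 has made 27% of its change in bond order at the transition state, and N8-C3 has made 20% of its change in bond order. On average the two forming bonds stand at 24% of their change in bond order. As to its position, the blind forecast that the transition state would be early holds: this is an early transition state.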